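Which bonds change in `C[C:4]1=[CH:9][CH:10]=[C:2](C=O)[CH2:1][S:7](=O)(=O)[CH2:3]1>>C[C:4](/[CH:9]=[CH:10]\[C:2](C=O)=[CH2:1])=[CH2:3].O=[S:7]=O`, and what barrier does the calculation give for this step, and what does it allow for a next one of its class?

In the seven-membered ring of `C[C:4]1=[CH:9][CH:10]=[C:2](C=O)[CH2:1][S:7](=O)(=O)[CH2:3]1`, S7 carries two oxygens and stands between two methylene carbons, C1 and C3. C1 is attached to C2, which bears a formyl group, and C3 is attached to C4, which bears a methyl group. C2-C10 and C9-C4 are the double bonds of the ring as drawn, and C10 and C9 each bear one hydrogen.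

The step drawn here, read from left to right, is a cheletropic loss of sulfur dioxide from a 2,7-dihydrothiepine 1,1-dioxide to a hexa-1,3,5-triene whose middle double bond is cis along the chain.

Two bonds break, C1-S7 and C3-S7, and the ring opens as sulfur departs with its two oxygens in `O=S=O`. In the open chain `[CH2:3]=[C:4](C)/[CH:9]=[CH:10]\[C:2](=[CH2:1])C=O`, C1-C2 and C4-C3 each rise to a double bond, and C1 and C3 are now methylene ends bearing two hydrogens each. C10-C9 rises to a double bond, while C2-C10 and C9-C4 each drop to a single bond.

The geometries come from B3LYP-D3(BJ)/def2-SVP; the barriers, electronic energies in the gas phase, count from the reactant at its lowest located minimum.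

+1.2 kcal/mol: by so much this step's barrier moves from B3LYP/def2-SVP, 20.7 kcal/mol, to B3LYP-D3(BJ)/def2-SVP, 21.9 kcal/mol.

Of its class 109 steps are computed alike: for them that move has a median of +1.6 kcal/mol, and eight of ten lie between +0.8 kcal/mol and +1.8 kcal/mol: this step lies inside that span.

For a next step of this class computed alike, add the class's median to its barrier at B3LYP/def2-SVP and allow 0.8 kcal/mol either way for the barrier at B3LYP-D3(BJ)/def2-SVP: of the steps counted, eight of ten or more bear that out.

This step's own two misses: 1.2 kcal/mol with nothing added, 0.4 kcal/mol with the median added (22.3 kcal/mol against 21.9 kcal/mol); the second is within the allowance.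

This step is not among the 109 steps counted. B3LYP-D3(BJ)/def2-SVP puts this step's barrier too low: on the same geometries ωB97M-V/def2-TZVP gives 38.1 kcal/mol.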